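Notes to self on this one. At the reactant end of the path sits `CC1=CCC(=O)[C@H]1C`, with labels `C[C:8]1=[CH:4][CH2:9][C:3](=[O:2])[C@H:7]1C`. It is a five-membered ring ketone, and no atom in it carries a formal charge.

Walking round the ring: C3 is the carbonyl carbon and holds O2. Its neighbours are C7 and C9. C7 has one hydrogen and a methyl group, and it is drawn as a stereocentre. C9 is a methylene carbon with two hydrogens. C8 and C4 share the ring's double bond; C8 has the other methyl group, and C4 has one hydrogen. C7 is bonded to C8, and C9 is bonded to C4, so each neighbour of the carbonyl carbon stands one bond from a carbon of that double bond. The two neighbours still differ in what they carry.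

As drawn, from left to right, this step is a cheletropic loss of carbon monoxide from a cyclic ketone to a diene.

Written out with labels, the whole change is `C[C:8]1=[CH:4][CH2:9][C:3](=[O:2])[C@H:7]1C>>C/[C:8]([CH:4]=[CH2:9])=[CH:7]\C.[C-:3]#[O+:2]`. One molecule goes in and two come out: `[CH2:9]=[CH:4]/[C:8](C)=[CH:7]/C` and `[C-:3]#[O+:2]`. C9-C3 breaks and C7-C3 breaks, which sends C3 and O2 away as carbon monoxide, drawn with a negative charge on C3 and a positive one on O2. What stays behind is an open chain running C7, C8, C4, C9, with both methyl groups still in place on C7 and C8. C9-C4 rises to a double bond, C8-C7 rises to a double bond, and C4-C8 drops to a single bond. C3-O2 is drawn double on the left and triple on the right. On the right, C7 is no longer a stereocentre: it is a doubly bonded carbon with one hydrogen and a methyl group.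

Three things are open. How high is the top of the path? Where along the path does the transition state lie? And do C9-C3 and C7-C3 break together or one after the other?

A note on conventions: energies are given in electronic energy at B3LYP-D3(BJ)/def2-SVP in the gas phase, unless something else is named, and a barrier is counted from the minimum at the reactant end of the path. Also, by bond order is meant the Wiberg bond order in the IAO basis, by charge the IAO charge.

The bonds to watch are the two ring bonds at C3, the ones that hold the carbonyl carbon in the ring. On the climb, at 23% of the stretch of the path in which the bonds change the electronic energy at B3LYP-D3(BJ)/def2-SVP in the gas phase is 36.3 kcal/mol above the minimum at the reactant end of the path, with C9-C3 at 1.79 Å (bond order 0.79), C7-C3 at 1.81 Å (0.76).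

Next, the top of the path. The climb to it comes out as a 53.1 kcal/mol barrier in electronic energy above the minimum at the reactant end of the path at B3LYP-D3(BJ)/def2-SVP in the gas phase. Right beside that stands a 55.9 kcal/mol barrier in electronic energy above the minimum at the reactant end of the path at ωB97M-V/def2-TZVP//B3LYP-D3(BJ)/def2-SVP in the gas phase.

Now its place on the path. In the calculation, the transition state comes at 51% of the stretch of the path in which the bonds change, and judged by how far the bond changes have come, the transition state is central.

As for the sequence of the two breaking bonds, along the path C9-C3 and C7-C3 change together. At the saddle point itself, C9-C3 and C7-C3 are about equally far along at the transition state.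

Then the descent beyond the transition state, with the same pair of bonds at C3 in view. Here, at 74% of the stretch of the path in which the bonds change the electronic energy at B3LYP-D3(BJ)/def2-SVP in the gas phase is 46.9 kcal/mol above the minimum at the reactant end of the path, with C9-C3 at 2.41 Å (bond order 0.15), C7-C3 at 2.36 Å (0.16).

At 74% of that stretch the path is not yet at its end: the energy there lies 17.4 kcal/mol above the minimum at the product end of the path. The step has a 29.5 kcal/mol reaction energy in electronic energy between the minima at the two ends of the path at B3LYP-D3(BJ)/def2-SVP in the gas phase.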